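`C/[N+:3]([O-:6])=[CH:2]/C#N.C[CH:9]=[S:5]`

The ring of atoms in which the bonds change holds five atoms, C2, N3, O6, C9 and S5, and two molecules bring them in: `C/[N+:3]([O-:6])=[CH:2]/C#N.C[CH:9]=[S:5]>>C[N:3]1[O:6][C@@H:9](C)[S:5][C@H:2]1C#N`. As drawn, from left to right, this step is a 1,3-dipolar cycloaddition of a nitrone to a thiocarbonyl group. The left-hand molecule is the nitrone, in which a double bond joins C2 and N3; N3 carries the formal positive charge and O6 the formal negative one. The cyano group stands on C2, and a methyl group stands on N3. The right-hand molecule is a thiocarbonyl compound with a double bond between C9 and S5 and a methyl group on C9. The product side holds one molecule, a ring of five atoms with no formal charges. Two bonds are new there: C2-S5 joins the nitrone's carbon to sulfur, and O6-C9 joins the nitrone's oxygen to the thiocarbonyl carbon. C2-N3 drops to a single bond, and S5-C9 drops to a single bond. C2 and C9 are both drawn as stereocentres in the product. In this class two molecules become one; both reaction energies are taken between the separate, relaxed molecules of the two sides, the reactant side's energy being taken off the product side's; the geometries, the harmonic frequencies and the energies all come from one level, B3LYP-D3(BJ)/def2-SVP in the gas phase. This step's reaction energy: -25.6 kcal/mol in electronic energy, -22.1 kcal/mol with zero-point energy; the correction is +3.5 kcal/mol. The correction is a change in zero-point energy, the energy that every vibration keeps even at absolute zero: where two molecules join, part of their translation and rotation turns into new vibrations, which add to the product side's zero-point energy. Leaving the class aside and counting all 22,029 computed steps in which two molecules become one, none larger than 28 non-hydrogen atoms, the median of the corrections is +4.5 kcal/mol and four in five fall between +3.4 kcal/mol and +5.6 kcal/mol; for a step whose class is not counted, that gives: electronic reaction energy plus 4.5 kcal/mol, margin 1.1 kcal/mol. That margin comes from the classes counted, most of them cycloadditions, and holds less often outside them. In this class by itself 40 steps are counted: a median correction of +3.5 kcal/mol, with four in five from +2.9 kcal/mol to +4.0 kcal/mol; this step lies inside that range. To estimate the reaction energy with zero-point energy of a further step of this class, add 3.5 kcal/mol to its electronic reaction energy and allow 0.6 kcal/mol, as far as that range reaches from the median; the two margins come from how far the corrections scatter; the error of the level itself is in neither. On this step, by the count of molecules alone, -25.6 kcal/mol plus 4.5 kcal/mol gives -21.1 kcal/mol, 1.0 kcal/mol from the computed -22.1 kcal/mol: inside the count's margin of 1.1 kcal/mol. With the class's median, -25.6 kcal/mol plus 3.5 kcal/mol, the estimate for this step, -22.1 kcal/mol, meets the computed value to the tenth; of the two the class's rule lands nearer.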